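Let us take our time with two drawings on the board. We write `O=[c:7]1[nH:9][n:4][cH:12][nH:2]1>>[N+:4](#[CH:12])[NH-:9].O=[C:7]=[NH:2]` and call it the first reaction; beside it we write `C[C:8](=O)[CH:5](N)N[CH:13]=[O:3]>>C[C:8](=O)[O:3][CH:13]1N[CH:5]1N` and call it the second reaction. The two share no molecule, and we read each one off its drawing before we ask for any energy.

We begin with the first reaction. What goes in is `O=[c:7]1[nH:9][n:4][cH:12][nH:2]1`, a triazolone. It is a single ring of five atoms, two carbons and three nitrogens, with a carbonyl oxygen outside the ring. We walk round the ring by label. C7 is the carbonyl carbon, and it sits between the two nitrogens N9 and N2, each of which bears a hydrogen. N9 is bonded on to N4, a ring nitrogen that bears no hydrogen; N4 is bonded to C12, which carries one hydrogen; C12 is bonded to N2, and N2 brings us back to C7.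

Two ring bonds are cut. C7-N9 breaks, and N2-C12 breaks. The ring comes apart into two fragments. One fragment keeps C7, its oxygen and N2: it is `O=[C:7]=[NH:2]`, isocyanic acid. In it C7-N2 rises to a double bond. The other fragment keeps C12, N4 and N9 in a chain: it is `[N+:4](#[CH:12])[NH-:9]`, drawn with a triple bond between C12 and N4, a positive formal charge on N4 and a negative one on N9. Every hydrogen stays on the atom that bore it at the start. At the transition state the reacting atoms form a ring of five atoms: C7, N9, N4, C12 and N2. How high is the barrier, and what does it come to in each kind of energy we can ask for?

Each barrier is counted from the minimum at the reactant end of the path; all stand at ωB97M-V/def2-TZVP on geometries from B3LYP-D3(BJ)/def2-SVP in the gas phase. The frequencies at B3LYP-D3(BJ)/def2-SVP give the zero-point and thermal terms; the temperature is 298.15 K. The barrier of the first reaction, kind by kind, in kcal/mol: 91.8 (electronic energy), 86.2 (with zero-point energy), 87.3 (enthalpy), 84.9 (free energy, harmonic, 1 atm), 85.0 (free energy, low modes after Grimme, 1 M).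

Now the second reaction. What goes in is `C[C:8](=O)[CH:5](N)N[CH:13]=[O:3]`, an open chain. At its centre stands C5, a carbon with one hydrogen and three other neighbours. One is C8, the carbonyl carbon of an acetyl group, which also carries a methyl group. One is a free amino group. The third is an amide nitrogen, and that nitrogen carries the formyl group: C13 with its hydrogen and its doubly bonded oxygen O3.

Two bonds form and one breaks. C5-C8 breaks, and the acetyl group leaves the central carbon. C8-O3 forms, and the acetyl group is now held by the formyl oxygen. C5-C13 forms, and C13-O3 drops to a single bond. What is there at the end is `C[C:8](=O)[O:3][CH:13]1N[CH:5]1N`. The new carbon-carbon bond, with the amide nitrogen that bridged the two carbons from the start, makes a ring of three atoms, an aziridine. The ketone is gone and an acetate ester stands in its place; the amino group is still on C5, and the ester oxygen O3 is bonded to C13. At the transition state the reacting atoms form a ring of four atoms: C5, C8, O3 and C13. How high is this barrier in each kind of energy?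

The barrier of the second reaction, kind by kind, in kcal/mol: 93.0 (electronic energy), 90.9 (with zero-point energy), 90.5 (enthalpy), 91.7 (free energy, harmonic, 1 atm), 91.5 (free energy, low modes after Grimme, 1 M).

Now we set the two drawings side by side. Both start from a single molecule that holds a carbonyl group and several nitrogens. The first reaction opens a ring and joins no atoms that were apart; the second reaction closes a ring and moves an acetyl group from carbon to oxygen. The first reaction ends with formal charges drawn on one fragment; the second reaction is drawn uncharged on either side. The atom counts, the groups and the sizes of the rings at the two transition states differ too. In the count of molecules and in the part of hydrogen, the first reaction turns one molecule into two, the second reaction one into one; in neither is a hydrogen among the atoms whose bonds form or break.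

What does zero-point energy do to each barrier? In the calculation, adding zero-point energy moves the first reaction's barrier by -5.6 kcal/mol and the second reaction's by -2.1 kcal/mol: the first reaction's step is the lower by 3.5 kcal/mol. And what happens on the way to the free energy? From enthalpy to free energy (harmonic, 1 atm) the second reaction's barrier shifts by +1.2 kcal/mol and the first reaction's by -2.4 kcal/mol; 3.6 kcal/mol lies between the two steps, and the higher one is the second reaction's.

Where does each zero-point step lie among other computed reactions of its kind? For the ring opening, -5.6 kcal/mol is the first reaction's zero-point step; the 1,588 computed reactions in which one molecule ends as more have a median of -4.2 kcal/mol, with the first tenth at -6.1 kcal/mol and the last at -2.3 kcal/mol: it lies between the two tenths. For the acetyl shift, -2.1 kcal/mol is the second reaction's zero-point step; the 5,363 computed reactions in which one molecule stays one have a median of -2.2 kcal/mol, with the first tenth at -3.9 kcal/mol and the last at -0.9 kcal/mol: it lies between the two tenths.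

The last kind of energy also changes the standard state. From 1 atm to 1 M neither free-energy barrier moves: in each reaction one species becomes one saddle point.

Which barrier stands above the other at the two ends of the ladder? We find that the second reaction's barrier is the higher in both: by 1.2 kcal/mol in electronic energy and by 6.5 kcal/mol in free energy (low modes after Grimme, 1 M), a gap wider by 5.3 kcal/mol. How common is it that the zero-point steps of such a pair lie this way round? Here the zero-point step is the lower for the reaction whose molecule ends as more, as in 66 of 100 pairs of this kind.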